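Where on the path of the step `CCC/[C:5](C)=[S+:6]/[O-:7].COC(=O)[CH:1]=[CH2:4]>>CCC[C@@:5]1(C)[S:6][O:7][CH2:4][C@H:1]1C(=O)OC` does the transition state lie, and how do the bonds change along the way?

The reacting atoms form a ring of five atoms at the transition state, which is endo and has the ester carbonyl group s-trans to the C1-C4 double bond: C5, S6 and O7 come from `CCC/[C:5](C)=[S+:6]/[O-:7]`, and C1 and C4 come from `[CH2:4]=[CH:1]C(=O)OC`. As drawn, from left to right, this step is a 1,3-dipolar cycloaddition of a sulfine (a thiocarbonyl oxide) to an alkene. In the sulfine, C5 carries a propyl and a methyl group and is double-bonded to S6; S6 bears the positive formal charge, and O7, bonded to S6, bears the negative one. In the other partner, C1 carries the ester group and is double-bonded to C4, a methylene end. The drawn product `CCC[C@@:5]1(C)[S:6][O:7][CH2:4][C@H:1]1C(=O)OC` has no formal charges. Its ring runs from C5 through S6, O7, C4 and C1 back to C5; C5 keeps the propyl and methyl groups, and C1 keeps the ester group. Two bonds must form, C5-C1 and O7-C4. C5-S6 drops to a single bond, and C1-C4 drops to a single bond.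

Where along the path does the transition state lie? How high is it? Do the two new bonds change together or one after the other? And what energy separates the two ends of the path?

Two conventions come with the numbers. Unless something else is named, an energy here is an electronic energy at B3LYP-D3(BJ)/def2-SVP in the gas phase, and a barrier is counted from the complex of the two partners. Bond orders are Wiberg bond orders in the IAO basis.

The distances to watch are those of the two new bonds. 23% into the stretch of the path in which the bonds change, the electronic energy at B3LYP-D3(BJ)/def2-SVP in the gas phase stands at 11.0 kcal/mol above the complex of the two partners; C5-C1 is 2.64 Å long (bond order 0.09), O7-C4 is 2.24 Å long (0.18).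

The next thing to look at is where the path has its top. The transition state lies at 49% of the stretch of the path in which the bonds change, and judged by how far the bond changes have come, the transition state is central. For this saddle point the calculation finds a barrier of 16.7 kcal/mol in electronic energy above the complex of the two partners at B3LYP-D3(BJ)/def2-SVP in the gas phase. The same saddle point also carries a barrier of 24.8 kcal/mol in electronic energy above the complex of the two partners at ωB97M-V/def2-TZVP//B3LYP-D3(BJ)/def2-SVP in the gas phase.

Now the two new bonds along the whole stretch: do they change together or one after the other? C5-C1 is half changed at 62% of the stretch of the path in which the bonds change, and O7-C4 is half changed at 50% of that stretch. And how many stages does the path have? The path runs in one stage.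

Beyond the saddle point, the same two bonds are the ones to look at. 97% into the stretch of the path in which the bonds change, the electronic energy at B3LYP-D3(BJ)/def2-SVP in the gas phase stands at 11.6 kcal/mol below the complex of the two partners; C5-C1 is 1.81 Å long (bond order 0.85), O7-C4 is 1.45 Å long (0.94). The point at 97% of that stretch is not the path's end: its energy stands 12.5 kcal/mol above the minimum at the product end of the path. The step has a reaction energy in electronic energy between the minima at the two ends of the path at B3LYP-D3(BJ)/def2-SVP in the gas phase that comes to -24.1 kcal/mol. The def2-SVP basis is too small for the bonds of oxidised sulfur. On the same geometries the more reliable ωB97M-V/def2-TZVP gives this step a reaction energy of -20.2 kcal/mol.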